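`CC/[N:7]=[C:3](C)/[CH:1]=[C:8](/C)[O:2][C:6](C)=O>>CC[N:7](/[C:3](C)=[CH:1]\[C:8](C)=[O:2])[C:6](C)=O`

`C[C:6](=O)[O:2]/[C:8](C)=[CH:1]\[C:3](C)=[N:7]\c1ccoc1>>C[C:6](=O)[N:7](c1ccoc1)/[C:3](C)=[CH:1]\[C:8](C)=[O:2]`

Taken from left to right as drawn, each of the two reactions is a 1,5-shift of an acyl group from oxygen to nitrogen.

The single change between the two structures is the group on N7: an ethyl group in the ethyl member, a 3-furyl group in the 3-furyl member. The 3-furyl group is a five-membered ring of four carbons and one oxygen, attached through a ring carbon.

On the left-hand side of each reaction stands one open chain. N7 is double-bonded to C3, and C3 carries a methyl group and is single-bonded to C1. C1 carries one hydrogen and is double-bonded to C8. C8 carries a second methyl group and O2, and O2 is bonded to C6, the carbonyl carbon of an acetyl group.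

On the right-hand side stands one open chain again, and in both members it has a new bond, N7-C6, while O2-C6 is gone. The acetyl group therefore stands on nitrogen. N7-C3 drops to a single bond, C3-C1 rises to a double bond, C1-C8 drops to a single bond and C8-O2 rises to a double bond.

The changed group stands directly on N7 on both sides, an atom whose bonds change. On the left-hand side its neighbour across N7 is C3, and C6 lies at the other end of the chain through C1, C8 and O2. On the right-hand side C3 and C6 are both its neighbours across N7.

Neither the level nor the medium changes: each number is a reaction energy at B3LYP-D3(BJ)/def2-SVP in the gas phase; reaction energies are ranked with their signs, the more negative being the lower, and not ranked at 1.0 kcal/mol or less apart; one definition serves both members: right-hand side less left-hand side, taken between the reactant and the product, each at its lowest located minimum; structures are not part of the comparison: reactants and products are those of B3LYP-D3(BJ)/def2-SVP, and so are the harmonic frequencies; in the zero-point-corrected energy each molecule's electronic energy is raised by the zero-point energy of its harmonic vibrations.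

The ethyl member has a reaction energy of -11.5 kcal/mol in electronic energy, the 3-furyl member one of -7.7 kcal/mol; the difference comes to 3.8 kcal/mol, and the lower value belongs to the ethyl member.

The ethyl member's reaction energy in the zero-point-corrected energy amounts to -10.7 kcal/mol, the 3-furyl member's to -7.2 kcal/mol: a difference of 3.5 kcal/mol, and the ethyl member lies lower.

The 3-furyl member's reaction energy less the ethyl member's equals the energy of an exchange on paper, in which the 3-furyl member's reaction runs forwards and the ethyl member's backwards.

From electronic energy to the zero-point-corrected energy, +0.8 kcal/mol is the shift of the ethyl member's reaction energy and +0.5 kcal/mol that of the 3-furyl member's; the difference between the two changes by 0.3 kcal/mol, from +3.8 kcal/mol to +3.5 kcal/mol.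

Within the class (169 counted pairs from 148 reactions), this change of the kind of energy shifts a reaction energy by 0.8 kcal/mol and the difference within a pair by 0.2 kcal/mol, median sizes; in eight pairs out of ten the difference changes by at most 0.4 kcal/mol; ranking is possible in electronic energy for 108 pairs: in the zero-point-corrected energy the ranking comes out the same in 103, opposite in none, too close to call in 5; this pair is one of the pairs counted for the class.

In the case of one more pair from this class, take the difference as it stands in electronic energy and use that value in the zero-point-corrected energy: eight pairs out of ten stay within 0.4 kcal/mol; of the 108 ranked pairs the ranking survives in 103; a difference changes by 0.2 kcal/mol in the median, a reaction energy on its own shifts by 0.8 kcal/mol: at least twice as much; whether the harmonic treatment is right in itself, these counts do not say.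

In this pair the difference changes by 0.3 kcal/mol, within the rule's 0.4 kcal/mol; the ranking is the same both times: the ethyl member lies lower in electronic energy and in the zero-point-corrected energy.

How often such an estimate holds was counted on some computed cases of the class; for further cases it may hold less often.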